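Cyanomethyl member: `N#CC/[CH:9]=[S+:6]/[O-:1].FC(F)(F)[C:7]#[CH:5]>>N#CC[C@H:9]1[S:6][O:1][C:7](C(F)(F)F)=[CH:5]1`

Propyl member: `CCC/[CH:9]=[S+:6]/[O-:1].FC(F)(F)[C:7]#[CH:5]>>CCC[C@@H:9]1[S:6][O:1][C:7](C(F)(F)F)=[CH:5]1`

The pair shown is made of two reactions of a single class: from left to right as drawn, a 1,3-dipolar cycloaddition of a sulfine (a thiocarbonyl oxide) to an alkyne each time.

The cyanomethyl member and the propyl member start from the same alkyne: C5 carries a hydrogen, C7 carries a trifluoromethyl group, and a triple bond joins the two. The second molecule on the left-hand side of each is a sulfine, with C9 doubly bonded to S6 and O1 attached to S6; S6 carries a positive formal charge and O1 a negative one. On the right-hand side of each stands a single molecule, a five-membered ring running through C9, S6, O1, C7 and C5 and back to C9. Two bonds are new there: C9-C5 and O1-C7 form. C9-S6 drops to a single bond, C5-C7 drops to a double bond, and the two formal charges are gone. The one group changed between the members is the substituent on C9: a cyanomethyl group in the cyanomethyl member, a propyl group in the propyl member. On the left-hand side it sits on the sulfine carbon C9, an atom whose bonds change; on the right-hand side it sits on that same atom, now the ring carbon bonded to S6 and C5. In the cyanomethyl group, a methylene carbon links C9 to the cyano group; the propyl group is a chain of three carbons, attached to C9 through a methylene end.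

Lower means further towards the negative; at 1.0 kcal/mol or less apart, two reaction energies are too close to call; a reaction energy is, for both members, the difference between the separate, relaxed molecules of the two sides, left-hand side subtracted from right-hand side; the four numbers rest on the structures optimised in the gas phase; the four reaction energies are electronic energies, computed at B3LYP-D3(BJ)/def2-SVP.

In the gas phase the cyanomethyl member shows a reaction energy of -71.7 kcal/mol, the propyl member one of -69.2 kcal/mol; the two differ by 2.5 kcal/mol, with the cyanomethyl member the lower.

Taken in a conductor-like polarizable continuum model of toluene, the reaction energy is -69.3 kcal/mol in the cyanomethyl member's case and -66.7 kcal/mol in the propyl member's; the difference comes to 2.6 kcal/mol, and the lower value belongs to the cyanomethyl member.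

On paper, the propyl member's reaction forwards and the cyanomethyl member's backwards add up to an exchange, whose energy is the propyl member's reaction energy less the cyanomethyl member's.

As the medium changes, the cyanomethyl member's reaction energy shifts by +2.4 kcal/mol, the propyl member's by +2.5 kcal/mol; the difference was +2.5 kcal/mol and becomes +2.6 kcal/mol: a change of 0.1 kcal/mol.

For this class the count runs over 566 pairs, which draw on 461 reactions: this change of medium shifts a reaction energy by 2.5 kcal/mol and the difference within a pair by 0.3 kcal/mol, median sizes; in eight pairs out of ten the difference changes by at most 0.5 kcal/mol; 435 pairs can be ranked in the gas phase, and in the conductor-like model of toluene the ranking is unchanged in 422, reversed in none and lost, as too close, in 13; that count includes this pair.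

For a pair of the class that was not counted, the difference in the gas phase serves as the estimate in the conductor-like model of toluene, to within 0.5 kcal/mol eight times out of ten; of the 435 ranked pairs the ranking survives in 422; one reaction energy alone shifts by 2.5 kcal/mol in the median, at least double the 0.3 kcal/mol of a difference; agreement between the two settings is counted; the accuracy of the continuum model is a separate matter.

The rule, applied to this pair, misses by 0.1 kcal/mol, within the 0.5 kcal/mol allowed; the cyanomethyl member stays the lower member, in the gas phase and in the conductor-like model of toluene.

How often such an estimate holds was counted on some computed cases of the class; for further cases it may hold less often.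

Oxidised sulfur needs a larger basis than def2-SVP. B3LYP-D3(BJ)/def2-SVP puts the gas-phase reaction energies too low: on the same geometries ωB97M-V/def2-TZVP gives -59.4 kcal/mol for the cyanomethyl member and -56.9 kcal/mol for the propyl member.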